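`C[CH:2]=[N+:4]=[N-:8].COC(OC)[C:7]#[CH:3]`

Let us start with what sits on the reacting atoms. C2 carries a methyl group and one hydrogen, and it is bound to N4, which in turn is bound to the terminal N8. On the other partner, C3 carries one hydrogen, while C7 carries a carbon bearing two methoxy groups. Here is the step on the board: `C[CH:2]=[N+:4]=[N-:8].COC(OC)[C:7]#[CH:3]>>COC(OC)[C:7]1=[CH:3][N:8]=[N:4][C@H:2]1C`. As drawn, from left to right, this step is a 1,3-dipolar cycloaddition of a diazo compound to an alkyne. Two bonds form, C2-C7 and N8-C3, while C2-N4 drops to a single bond and C3-C7 drops from a triple to a double bond. The product is drawn with a five-membered ring.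

What would we expect from these structures alone? The forecaster reasoned that C2 was the nucleophilic end of the diazo compound. It reasoned that the acetal was only a mild withdrawing group, so the alkyne would be weakly activated. It expected the methyl group on C2 to help the attack. The forecaster judged an alkyne less reactive than an activated alkene in such additions. The forecaster reasoned that two pi bonds would become two sigma bonds, and that the dipole would lose its formal charge separation. It expected the step to release energy.

Now we fix our convention: unless the sentence names something else, read every energy as electronic energy at ωB97M-V/def2-TZVP on geometries from B3LYP-D3(BJ)/def2-SVP in the gas phase and every barrier as measured from the separated molecules. The calculation then gives a barrier that comes to 11.1 kcal/mol above the separated molecules, in electronic energy at ωB97M-V/def2-TZVP//B3LYP-D3(BJ)/def2-SVP in the gas phase. As for this height, the blind forecast of 16.0 kcal/mol for the barrier in electronic energy above the separated molecules at ωB97M-V/def2-TZVP//B3LYP-D3(BJ)/def2-SVP in the gas phase lies 4.9 kcal/mol over the calculated value.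

That is one barrier among several, so let us walk through the kinds of energy. Zero-point energy comes in next, and we write down a barrier that comes to 12.3 kcal/mol above the separated molecules, in electronic energy with zero-point energy at ωB97M-V/def2-TZVP//B3LYP-D3(BJ)/def2-SVP in the gas phase. The enthalpy of activation is the enthalpy of the saddle point minus that of the reactants. On the board this becomes a barrier that comes to 11.7 kcal/mol above the separated molecules, in enthalpy at ωB97M-V/def2-TZVP//B3LYP-D3(BJ)/def2-SVP in the gas phase. The barrier, counted from the separated molecules, moves by 0.6 kcal/mol when enthalpy takes the place of electronic energy at B3LYP-D3(BJ)/def2-SVP in the gas phase: the two values count as about the same. Free energy is the next column, where we find a barrier that comes to 25.1 kcal/mol above the separated molecules, in free energy (harmonic, 1 atm) at ωB97M-V/def2-TZVP//B3LYP-D3(BJ)/def2-SVP in the gas phase. Treating the low modes differently brings a barrier that comes to 25.6 kcal/mol above the separated molecules, in free energy (low modes after Grimme, 1 atm) at ωB97M-V/def2-TZVP//B3LYP-D3(BJ)/def2-SVP in the gas phase. Changing the standard state brings a barrier that comes to 23.2 kcal/mol above the separated molecules, in free energy (harmonic, 1 M) at ωB97M-V/def2-TZVP//B3LYP-D3(BJ)/def2-SVP in the gas phase. With both changes we arrive at a barrier that comes to 23.7 kcal/mol above the separated molecules, in free energy (low modes after Grimme, 1 M) at ωB97M-V/def2-TZVP//B3LYP-D3(BJ)/def2-SVP in the gas phase.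

Next we keep the structures and change the method. Level after level on the same structures (the saddle point and the minima on both sides, from B3LYP-D3(BJ)/def2-SVP), the barrier in electronic energy above the separated molecules in the gas phase reads 7.4 kcal/mol at B3LYP-D3(BJ)/def2-SVP, 13.7 kcal/mol at B3LYP/6-31G(d), 9.2 kcal/mol at PBE0-D3(BJ)/def2-TZVP, 13.3 kcal/mol at ωB97X-D/def2-TZVP and 11.1 kcal/mol at ωB97M-V/def2-TZVP. We can take these one at a time. Set against B3LYP-D3(BJ)/def2-SVP, B3LYP/6-31G(d)//B3LYP-D3(BJ)/def2-SVP raises the barrier, counted from the separated molecules, by 6.3 kcal/mol; both barriers are in electronic energy in the gas phase. Set against B3LYP-D3(BJ)/def2-SVP, PBE0-D3(BJ)/def2-TZVP//B3LYP-D3(BJ)/def2-SVP raises the barrier, counted from the separated molecules, by 1.8 kcal/mol; both barriers are in electronic energy in the gas phase. Set against B3LYP-D3(BJ)/def2-SVP, ωB97X-D/def2-TZVP//B3LYP-D3(BJ)/def2-SVP raises the barrier, counted from the separated molecules, by 5.9 kcal/mol; both barriers are in electronic energy in the gas phase.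

The continuum models come last. For toluene, at B3LYP-D3(BJ)/def2-SVP, in electronic energy, a conductor-like polarizable continuum model of toluene in place of the gas phase raises the barrier, counted from the separated molecules, by 1.1 kcal/mol, and at B3LYP-D3(BJ)/def2-SVP, in electronic energy, the SMD (solvation model based on density) continuum model of toluene in place of the gas phase moves the barrier, counted from the separated molecules, by 0.9 kcal/mol: the two values count as about the same. For acetonitrile, at B3LYP-D3(BJ)/def2-SVP, in electronic energy, a conductor-like polarizable continuum model of acetonitrile in place of the gas phase raises the barrier, counted from the separated molecules, by 2.0 kcal/mol, and at B3LYP-D3(BJ)/def2-SVP, in electronic energy, the SMD (solvation model based on density) continuum model of acetonitrile in place of the gas phase raises the barrier, counted from the separated molecules, by 1.5 kcal/mol.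

Where does the step lead? The geometry's own level gives a -53.5 kcal/mol reaction energy between the minima at the two ends of the path, in electronic energy at B3LYP-D3(BJ)/def2-SVP in the gas phase. Our reference method gives a -57.5 kcal/mol reaction energy between the minima at the two ends of the path, in electronic energy at ωB97M-V/def2-TZVP//B3LYP-D3(BJ)/def2-SVP in the gas phase. We also note a -61.8 kcal/mol reaction energy between the separate, relaxed molecules of the two sides, in electronic energy at ωB97M-V/def2-TZVP//B3LYP-D3(BJ)/def2-SVP in the gas phase. The blind forecast of -45.0 kcal/mol for the reaction energy in electronic energy between the separate, relaxed molecules of the two sides at ωB97M-V/def2-TZVP//B3LYP-D3(BJ)/def2-SVP in the gas phase lies 16.8 kcal/mol over the calculated value.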